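At the reactant end two separate molecules lie side by side as a complex: `N[C:4](O)=[CH2:3]` and `C[C:1](=O)[NH2:9]`. In the former, C4 carries an amino group and a hydroxyl group and is drawn with a double bond to the methylene carbon C3. In the latter, the carbonyl carbon C1 carries a methyl group and the amino nitrogen N9.

The product is `C[C:1](=O)[C@@:4](N)(O)[CH2:3][NH2:9]`. Reading it against the two starting molecules tells which bonds are involved. C1-C4 forms, so the acetyl carbon ends up attached to the carbon that holds the amino and hydroxyl groups. N9-C3 forms, which places the former amide nitrogen on the methylene carbon. C1-N9 breaks. C4-C3 drops to a single bond. The four reacting atoms C1, C4, C3 and N9 make up a ring of four atoms at the transition state.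

Several things are open. How do the three bonds stand partway up the climb? Where on the path does the top lie, and how high is it? Does the amide bond give way in the same motion as the new carbon-carbon bond closes, or in sequence?

Two conventions are needed to follow the path. For the energies, the level is B3LYP-D3(BJ)/def2-SVP in the gas phase and the energies are given in electronic energy, unless something else is named; a barrier is counted from the complex of the two partners. For the bonds, by bond order is meant the Wiberg bond order in the IAO basis, by charge the IAO charge.

What is there to see on the reactant side of the path? The things to watch are the two gaps across the ring, from C1 to C4 and from N9 to C3, and beside them the amide bond that still ties C1 to N9. In the calculation, 26% into the stretch of the path in which the bonds change, the electronic energy at B3LYP-D3(BJ)/def2-SVP in the gas phase stands at 58.6 kcal/mol above the complex of the two partners; C1-C4 is 2.18 Å long (bond order 0.15), N9-C3 is 2.24 Å long (0.06), C1-N9 is 1.47 Å long (0.96).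

Where does the top of the path lie? As computed, the transition state lies at 43% of the stretch of the path in which the bonds change. By the same measure, judged by how far the bond changes have come, the transition state is central.

How high is that top? The optimised saddle point stands at a barrier in electronic energy above the complex of the two partners at B3LYP-D3(BJ)/def2-SVP in the gas phase that comes to 75.8 kcal/mol. A single-point energy on the same geometry yields a barrier in electronic energy above the complex of the two partners at ωB97M-V/def2-TZVP//B3LYP-D3(BJ)/def2-SVP in the gas phase that comes to 76.0 kcal/mol.

How does the ring look just past the top? The same three contacts are worth reading again there, each length beside its bond order. At that place, 50% into the stretch of the path in which the bonds change, the electronic energy at B3LYP-D3(BJ)/def2-SVP in the gas phase stands at 72.5 kcal/mol above the complex of the two partners; C1-C4 is 1.79 Å long (bond order 0.64), N9-C3 is 1.93 Å long (0.63), C1-N9 is 1.57 Å long (0.77).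

There remains the question of sequence for the new carbon-carbon bond and the amide bond that has to go. Each bond can be located by the place where its own change is at its midpoint. For the one that closes, C1-C4 reaches half of its change at 41% of the stretch of the path in which the bonds change. For the one that opens, C1-N9 reaches half of its change at 61% of that stretch. On the sequence of these two bonds, along the path C1-C4 changes before C1-N9.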